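`O[CH2:7][NH2:3].C[C:4](C)=[CH2:8]`

Six atoms make up the ring in which the bonds change at the saddle point: C7, H7, C4, C8, H3 and N3. The two molecules that meet are `NCO` and `C=C(C)C`, and the labelled reaction is `O[CH2:7][NH2:3].C[C:4](C)=[CH2:8]>>[H]/[N:3]=[CH:7]/O.C[CH:4](C)[CH3:8]`. Reading round the ring, C7-H7 breaks and H7-C4 forms. On the other side N3-H3 breaks and H3-C8 forms. Two hydrogen atoms thus pass from one molecule to the other. C7-N3 rises to a double bond, and C4-C8 drops to a single bond. What leaves the ring is `[H]/N=C/O` and `CC(C)C`.

The structures tell which bonds change; they tell nothing about the height of the pass. What has to be settled before any height can be quoted? A convention, and it is this: unless something else is named, an energy here is an electronic energy at B3LYP-D3(BJ)/def2-SVP in the gas phase, and a barrier is counted from the separated molecules. The saddle point and the minima on both sides were optimised at B3LYP-D3(BJ)/def2-SVP; every other level is a single point on those geometries.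

How far does the barrier of this step depend on the level that evaluates it? Take the first of the other two levels. Set against B3LYP-D3(BJ)/def2-SVP, M06-2X/def2-TZVP//B3LYP-D3(BJ)/def2-SVP raises the barrier, counted from the separated molecules, by 10.0 kcal/mol, both in electronic energy in the gas phase. And what does the second of them do to the same quantity? Set against B3LYP-D3(BJ)/def2-SVP, ωB97M-V/def2-TZVP//B3LYP-D3(BJ)/def2-SVP raises the barrier, counted from the separated molecules, by 10.2 kcal/mol, both in electronic energy in the gas phase.

A sceptic wants the heights as well as the differences between them. In the same order of levels, on the geometries optimised at B3LYP-D3(BJ)/def2-SVP, the saddle point's and those of the minima on both sides, the barrier in electronic energy above the separated molecules in the gas phase comes to 31.8 kcal/mol at B3LYP-D3(BJ)/def2-SVP, 41.8 kcal/mol at M06-2X/def2-TZVP and 42.0 kcal/mol at ωB97M-V/def2-TZVP.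

What of the energy between the two sides of the equation? At the geometry's own level the calculation finds a reaction energy in electronic energy between the separate, relaxed molecules of the two sides at B3LYP-D3(BJ)/def2-SVP in the gas phase that comes to -18.3 kcal/mol. The next level has a reaction energy in electronic energy between the separate, relaxed molecules of the two sides at M06-2X/def2-TZVP//B3LYP-D3(BJ)/def2-SVP in the gas phase that comes to -15.4 kcal/mol. The remaining level yields a reaction energy in electronic energy between the separate, relaxed molecules of the two sides at ωB97M-V/def2-TZVP//B3LYP-D3(BJ)/def2-SVP in the gas phase that comes to -16.4 kcal/mol.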